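`[OH:2][CH3:6].N/[N:4]=[CH:8]/N`

Methanol has its reacting atoms close together: the hydroxyl hydrogen H2 sits on O2, and H6 sits on C6, the carbon that bears O2. Its partner has a C8-N4 double bond with an amino group on each end, and C8 also bears one hydrogen. The reaction as drawn is `[OH:2][CH3:6].N/[N:4]=[CH:8]/N>>[O:2]=[CH2:6].N[NH:4][CH2:8]N`. In this step a carbon-hydrogen bond forms, a hydrogen-nitrogen bond forms, a carbon-hydrogen bond breaks, a hydrogen-oxygen bond breaks, a carbon-oxygen single bond becomes a double bond and a carbon-nitrogen double bond becomes a single bond; the steps of its class, steps that start from two molecules, taken from a public data set and computed anew, all share this pattern of bonds between the same elements. Membership goes by the changing bonds and by which of them share an atom, not by what else the molecules bear; the largest member has 8 non-hydrogen atoms. Methanol gives up two hydrogens, and both ends of the double bond in the partner take one each. The O2-H2 bond breaks and the new H2-N4 bond forms, carrying the hydroxyl hydrogen from oxygen to nitrogen. The C6-H6 bond breaks and the new H6-C8 bond forms, carrying a hydrogen from carbon to carbon. C6-O2 rises to a double bond, and C8-N4 drops to a single bond. At the saddle point, H2, O2, C6, H6, C8 and N4 form a ring of six atoms. The products are formaldehyde, with two hydrogens left on C6, and `N[CH2:8][NH:4]N`, where C8 is now a methylene carbon between an amino group and N4, and N4 bears the former H2 beside its own amino group. Geometries from B3LYP-D3(BJ)/def2-SVP; on them electronic energies in the gas phase, barriers from the separated molecules. From M06-2X/def2-TZVP to ωB97M-V/def2-TZVP this step's barrier goes from 33.4 kcal/mol to 32.7 kcal/mol: by -0.7 kcal/mol. Its class, 31 steps computed alike, has a median of 0.0 kcal/mol for that change, with eight of ten from -1.0 kcal/mol to +0.5 kcal/mol: this step lies inside that span. In the median the class hardly moves, by 0.0 kcal/mol: what matters is the allowance; take the barrier at M06-2X/def2-TZVP of a next step computed alike and add the median of its class; the barrier at ωB97M-V/def2-TZVP should lie within 1.0 kcal/mol of that: eight of ten or more of the counted steps lay inside. Left as it stands, this step's 33.4 kcal/mol at M06-2X/def2-TZVP lies 0.7 kcal/mol from its barrier at ωB97M-V/def2-TZVP; adding the median gives 33.4 kcal/mol and leaves 0.7 kcal/mol: within the allowance. This step belongs to the 31 steps counted.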